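A: Start with `COC(=O)C[C:9]1=[C:7](C)[CH2:3]S[CH2:8]1` and `COC(=O)O[C:9]1=[C:7](C)[CH2:3]S[CH2:8]1`. In each ring sulfur joins C3 and C8, and each of these carbons carries a named hydrogen, H3 on C3 and H8 on C8. C7 bears a methyl group. C9 bears the group that differs, (methoxycarbonyl)methyl in one member and methoxycarbonyloxy in the other.

B: What happens to those two hydrogens?

A: The drawn step is `COC(=O)C[C:9]1=[C:7](C)[CH2:3]S[CH2:8]1>>COC(=O)C[c:9]1[c:7](C)[cH:3]s[cH:8]1.[H][H]`, and the other member has the same reacting atoms. H3-H8 forms; H3-C3 and C8-H8 break. C3-C7 and C9-C8 gain double-bond character, and C7-C9 drops to a single bond.

B: Where does the change sit relative to those bonds?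

A: C9 is in none of the bonds that form or break. It is bonded to C8, the carbon that loses H8.

B: What would one expect from the structures alone?

A: The forecaster thought the (methoxycarbonyl)methyl group would act as an ordinary alkyl substituent. The forecaster reasoned that the oxygen on C9 would donate its lone pair into the growing ring π system at the transition state. That donation should stabilize the transition state somewhat more than the reactant. The inductive pull of the oxygen should also polarize C8-H8 and ease the departure of H8. The carbonyl of that group should temper the donation. The forecaster concluded that the methoxycarbonyloxy member would have the lower barrier, and it guessed a figure for the gap.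

B: And the energies?

A: The level is ωB97M-V/def2-TZVP//B3LYP-D3(BJ)/def2-SVP in the gas phase, the energies are given in electronic energy and a barrier is counted from the reactant at its lowest located minimum, unless something else is named. On the order of the two members, the blind forecast that the methoxycarbonyloxy member would have the lower barrier does not hold: the barrier in electronic energy above the reactant at its lowest located minimum at ωB97M-V/def2-TZVP//B3LYP-D3(BJ)/def2-SVP in the gas phase for the (methoxycarbonyl)methyl member, 63.9 kcal/mol, is lower than that for the methoxycarbonyloxy member, 65.5 kcal/mol. The blind forecast of 1.3 kcal/mol for the gap by which the methoxycarbonyloxy member would lie below the other, both barriers taken in electronic energy above the reactant at its lowest located minimum at ωB97M-V/def2-TZVP//B3LYP-D3(BJ)/def2-SVP in the gas phase, came out 2.9 kcal/mol too large.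

B: Stated from one member to the other, what does the change at C9 do to the barrier?

A: The barrier in electronic energy above the reactant at its lowest located minimum at ωB97M-V/def2-TZVP//B3LYP-D3(BJ)/def2-SVP in the gas phase of the (methoxycarbonyl)methyl member lies 1.6 kcal/mol below that of the methoxycarbonyloxy member.

B: C8 stands next to the changed group. What do C8-H8 and H3-C3 look like at the transition state?

A: In the optimised structures, H3-C3 at the transition state of the (methoxycarbonyl)methyl member, 1.53 Å, and C8-H8, 1.54 Å, are about the same. For the other member, H3-C3 at the transition state of the methoxycarbonyloxy member, 1.54 Å, and C8-H8, 1.55 Å, are about the same.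

B: And in terms of bond order?

A: Bond orders are Wiberg bond orders in the IAO basis, at B3LYP-D3(BJ)/def2-SVP. On that measure, at the transition state of the (methoxycarbonyl)methyl member, C8-H8 and H3-C3 are about equally far along. Likewise, C8-H8 and H3-C3 are about equally far along at the transition state of the methoxycarbonyloxy member.

B: Where does each saddle point sit on its path?

A: The transition state is central in both members.

B: Now set the two members side by side, with H3-H8 included.

A: The two members are about the same in the H3-H8 distance, the H3-C3 distance, the C8-H8 distance, the share of its change in bond order that H3-H8 has made, the share of its change in bond order that H3-C3 has made and the share of its change in bond order that C8-H8 has made, all at the transition state.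

B: Where does the step end?

A: The reaction energy in electronic energy between the separate, relaxed molecules of the two sides at ωB97M-V/def2-TZVP//B3LYP-D3(BJ)/def2-SVP in the gas phase for the (methoxycarbonyl)methyl member, 16.6 kcal/mol, is lower than that for the methoxycarbonyloxy member, 18.3 kcal/mol.

B: And the two barriers at B3LYP-D3(BJ)/def2-SVP?

A: The barrier in electronic energy above the reactant at its lowest located minimum at B3LYP-D3(BJ)/def2-SVP in the gas phase for the methoxycarbonyloxy member, 61.9 kcal/mol, and that for the (methoxycarbonyl)methyl member, 61.0 kcal/mol, are about the same.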